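What can be read off the drawn structures alone? The reactants are `CC(C)CO` and `NC=O`, with labels `C[CH:8]([CH3:2])[CH2:3]O` and `N[CH:1]=[O:9]`. C8 carries a methyl group, the methyl carbon C2 with its hydrogen H2, and the carbon C3, which bears a hydroxyl group. In the second reactant C1 is double-bonded to O9 and carries an amino group. The products are `[CH2:2]=[CH:8]C` and `N[CH:1]([OH:9])[CH2:3]O`. Setting the two sides next to each other, C3-C1 forms and H2-O9 forms, while C8-C3 breaks and C2-H2 breaks. C8-C2 rises to a double bond, and C1-O9 drops to a single bond. The reacting atoms C1, O9, H2, C2, C8 and C3 make up a ring of six.

What would one say without a calculation? The forecaster reasoned that both breaking bonds are ordinary, unactivated single bonds. It reasoned that donation from the nitrogen lone pair makes C1 a weak electrophile, so the barrier should be very high. The forecaster thought that the hydroxyl group on C3 would ease the climb somewhat by stabilising the migrating carbon. The forecaster judged the hydrogen transfer to oxygen to be the easier motion, so C2-H2 was expected to be strongly stretched. It pictured C3 sitting between C8 and C1 with both partial bonds long. The forecaster argued that a hydrogen on O9 would activate C1, so that C2-H2 should be further along than C3-C1 at the saddle point.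

The energies are electronic energies at B3LYP-D3/TZVP in the gas phase, each side as the set optimised it, each molecule on its own: the energies and the saddle point come from the RGD1 data set, which assigned the saddle point to this reaction with a trained classifier and reports no path followed from it at a DFT level. Ours are the bond orders (Wiberg, IAO basis) and the IAO charges, at B3LYP-D3(BJ)/def2-SVP on the set's geometries.

How long are the four bonds at the saddle point? The optimised structure has 2.13 Å for C3-C1 and 1.50 Å for H2-O9 and 2.56 Å for C8-C3 and 1.19 Å for C2-H2 at the transition state. On the new carbon-carbon contact: the forecast of 2.15 Å for C3-C1 was 0.02 Å too long, which counts as a hit. The forecast of 1.45 Å for C2-H2 was 0.26 Å too long.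

Lengths of unlike bonds are hard to set side by side, so what do the bond orders say? In shares of change, C8-C3 has made 68% of its change in bond order, and H2-O9 has made 26% of its change in bond order. Now the pair that was ranked. The forecast that C2-H2 would be further along than C3-C1 at the transition state does not hold: C3-C1 is further along than C2-H2 at the transition state; by the shares of their change, 48% for C3-C1 and 32% for C2-H2. How even is the whole picture? The analysis returns a synchronicity of 0.78 at the transition state, and on average the four forming and breaking bonds stand at 44% of their change in bond order at the transition state. The transition state is central.

Only now the height. The calculation finds a 99.6 kcal/mol barrier above the separate reactants. As for the estimate of it, the blind forecast of 90.0 kcal/mol for the barrier was 9.6 kcal/mol too low. How do the two sides compare? Between them stands a 27.5 kcal/mol reaction energy. For the way back there remains a 72.1 kcal/mol reverse barrier above the separate products.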